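On first seeing `[H]/N=C/[CH2:3][C-:7]=[NH2+:8]`, the forecaster thought of a carbene in disguise. It reasoned that C7 should carry both a lone pair and an empty orbital, and that the neighbouring nitrogen N8 would feed its own lone pair into that empty orbital. The forecaster pictured H3 bridging C3 and C7 in a three-membered arrangement on its way across. The forecaster argued that the nitrogen's donation should make C7 a reluctant taker of the migrating hydrogen, so that the barrier would stand well above that of a simple alkyl carbene. It thought that the imine group on C3 would do little to help H3 leave. As to the place of the saddle point, the forecaster reasoned that the stabilised product should keep it from coming late, while the intrinsic difficulty of the shift would push it toward the middle. H3 was therefore expected to sit roughly midway between the two carbons, with the bond to C7 guessed somewhat longer than the bond to C3.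

What do the drawings alone settle? The whole step is `[H]/N=C/[CH2:3][C-:7]=[NH2+:8]>>[H]/N=C/[CH:3]=[CH:7]\[NH2:8]`. C3-H3 breaks and C7-H3 forms. The formal charges on C7 and N8 are gone in `[H]/N=C/[CH:3]=[CH:7]\[NH2:8]`, where C3 and C7 are drawn with a double bond and N8 as a plain amino group. H3, C3 and C7 make up a ring of three atoms at the transition state, and N8 stands outside that ring. Everything beyond this has to be asked of the calculation.

What has to be known before anything else is whether the hydrogen crosses in a single act. Here the path runs in one stage, and the saddle point carries a single imaginary frequency of 1433i cm-1.

Where, then, is H3 when the energy peaks? Take the new bond to begin with. The optimised structure has C7-H3 measuring 1.32 Å at the transition state, against C7-H3 measuring 1.10 Å at the product end of the path. The blind forecast of 1.38 Å for C7-H3 at the transition state was 0.06 Å too long, which counts as a hit. The old bond starts with C3-H3 measuring 1.10 Å at the reactant end of the path, and at the top of the path the geometry shows C3-H3 measuring 1.33 Å at the transition state. For this distance, the forecast of 1.32 Å for C3-H3 was 0.01 Å too short, which counts as a hit.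

Lengths are one yardstick; how the electrons are shared out is another question, and it needs a definition: the bond orders are of Wiberg's kind, in the IAO basis and the charges are IAO charges, at B3LYP-D3(BJ)/def2-SVP. By that count the bridging hydrogen has a C7-H3 bond order of 0.44 at the transition state and a C3-H3 bond order of 0.44. The heavy-atom frame answers with a C7-C3 bond order of 1.37 and an N8-C7 bond order of 1.38. How far along does that put the exchange? In the calculation, the two forming and breaking bonds have made 50% of their change in bond order on average, with a synchronicity of 0.94 at the transition state. On the place of the saddle point, the blind forecast that the transition state would be central holds: the saddle point is central.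

Does the hydrogen change its charge on the way? The analysis finds H3 with a charge of 0.15 e at the reactant end of the path and H3 with a charge of 0.23 e at the transition state. For the receiving carbon it finds C7 with a charge of -0.17 e at the reactant end of the path and C7 with a charge of -0.19 e at the transition state.

That leaves the energies, and a sceptic wants the convention fixed before any figure is quoted: energies are given in electronic energy at M06-2X/def2-TZVP//B3LYP-D3(BJ)/def2-SVP in the gas phase, unless something else is named, and a barrier is counted from the minimum at the reactant end of the path. What lies at the far end of the path? The product side comes with a reaction energy in electronic energy between the minima at the two ends of the path at M06-2X/def2-TZVP//B3LYP-D3(BJ)/def2-SVP in the gas phase that comes to -35.9 kcal/mol. How high is the climb, and does the answer depend on the functional? A check with a second functional on the same geometries yields a barrier of 31.8 kcal/mol in electronic energy above the minimum at the reactant end of the path at ωB97M-V/def2-TZVP//B3LYP-D3(BJ)/def2-SVP in the gas phase. The reference value is a barrier of 30.8 kcal/mol in electronic energy above the minimum at the reactant end of the path at M06-2X/def2-TZVP//B3LYP-D3(BJ)/def2-SVP in the gas phase. The blind forecast of 32.0 kcal/mol for the barrier in electronic energy above the minimum at the reactant end of the path at M06-2X/def2-TZVP//B3LYP-D3(BJ)/def2-SVP in the gas phase was 1.2 kcal/mol too high, which counts as a hit.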